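`CCC[C-:9]([N+:2]#[C:10]C)[CH:8]=[C:7](C)[CH3:4]>>CCC[C:9](/[N:2]=[CH:10]/C)=[CH:8]/[C:7](C)=[CH2:4]`

`C[C:10]#[N+:2][C-:9](c1ccco1)[CH:8]=[C:7](C)[CH3:4]>>C/[CH:10]=[N:2]/[C:9](c1ccco1)=[CH:8]\[C:7](C)=[CH2:4]`

The two reactions shown share their class: either one, taken from left to right as drawn, is a [1,6] shift of hydrogen from a methyl group, cis to the dipole on the far carbon of the vinyl group, to the nitrile carbon of a C-vinyl nitrile ylide, giving a 2-azatriene.

The propyl member and the 2-furyl member share one chain of six heavy atoms, in the sequence C4, C7, C8, C9, N2, C10, and each has one named hydrogen, H4. On the left-hand side of each reaction stands the ylide. Its nitrile carbon C10 carries a methyl group, N2 bears a positive formal charge and C9 a negative one. C7 and C8 are joined by a double bond, and C7 carries two methyl groups, one of which is C4 with H4 on it. On the right-hand side stands the neutral azatriene, with a methylene end at C4 and with the former H4 on C10. The right-hand side has the new bond H4-C10, and H4-C4 is lost. C4-C7 rises to a double bond, C8-C9 rises to a double bond, C7-C8 drops to a single bond, and N2-C10 drops from a triple to a double bond. The one group that is changed is the group on C9: propyl in the propyl member, 2-furyl in the 2-furyl member. On both sides of each reaction it stands on C9, an atom of C8-C9, two bonds from C10 and three bonds from C4. The propyl group is joined through its methylene end. The 2-furyl group is a five-membered ring with one oxygen, joined through the ring carbon next to that oxygen.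

The four numbers rest on the structures optimised at B3LYP-D3(BJ)/def2-SVP, on which the harmonic frequencies are computed at the same level; only the kind of energy changes; level and medium stay B3LYP-D3(BJ)/def2-SVP and the gas phase; which member has the lower, that is the more negative, reaction energy is said only for differences above 1.0 kcal/mol; for both members the reaction energy is taken between the reactant and the product, each at its lowest located minimum, right-hand side less left-hand side; the zero-point-corrected energy of a molecule is its electronic energy together with what its harmonic vibrations hold at absolute zero. In electronic energy the reaction energy of the propyl member is -21.8 kcal/mol and that of the 2-furyl member -20.5 kcal/mol; the two differ by 1.3 kcal/mol, with the propyl member the lower. The propyl member's reaction energy in the zero-point-corrected energy amounts to -20.6 kcal/mol, the 2-furyl member's to -19.5 kcal/mol, so that the propyl member lies 1.1 kcal/mol lower. Run the 2-furyl member's reaction forwards and the propyl member's backwards, on paper: the energy of that exchange is the 2-furyl member's reaction energy less the propyl member's. From electronic energy to the zero-point-corrected energy, +1.2 kcal/mol is the shift of the propyl member's reaction energy and +1.0 kcal/mol that of the 2-furyl member's: the difference goes from +1.3 kcal/mol to +1.1 kcal/mol, a change of 0.2 kcal/mol. Within the class (123 counted pairs from 113 reactions), a reaction energy shifts by 1.0 kcal/mol in the median, a difference by 0.2 kcal/mol (sizes only); eight in ten differences change by 0.3 kcal/mol at most; for the 88 pairs that can be ranked in electronic energy, the ranking in the zero-point-corrected energy is the same in 85, reversed in none and too close to call in 3; this pair is one of the pairs counted for the class. On a further pair from this class, carry the difference in electronic energy over unchanged; eight times out of ten the difference in the zero-point-corrected energy lies within 0.3 kcal/mol of that; of the 88 ranked pairs the ranking survives in 85; one reaction energy alone shifts by 1.0 kcal/mol in the median, at least double the 0.2 kcal/mol of a difference; whether the harmonic treatment is right in itself, these counts do not say. Carried over unchanged, this pair's difference would be off by 0.2 kcal/mol, within the 0.3 kcal/mol allowed; the propyl member stays the lower member, in electronic energy and in the zero-point-corrected energy.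

How often such an estimate holds was counted on some computed cases of the class; for further cases it may hold less often.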